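How does this step run, and how high is its barrier: `C/[C:10]([CH3:7])=[CH:4]/[CH-:9][N+:2]#[C:8]CC#N>>C[C:10](=[CH2:7])/[CH:4]=[CH:9]\[N:2]=[CH:8]\CC#N`?

Start with the bonds that have to be made and broken. H7-C8 forms and H7-C7 breaks, so H7 moves from C7 to C8. The step drawn here, read from left to right, is a [1,6] shift of hydrogen from a methyl group, cis to the dipole on the far carbon of the vinyl group, to the nitrile carbon of a C-vinyl nitrile ylide, giving a 2-azatriene.

Now read the chain between those two carbons. C7 is a methyl carbon on C10, and C10 also carries a second methyl group. C10 is double-bonded to C4, C4 is joined to C9, and C9 is joined to N2. C9 bears a formal negative charge and N2 a formal positive one. N2 is triply bonded to C8, which carries a methylene group with the cyano group on it. In the drawn product, C7-C10 rises to a double bond, C4-C9 rises to a double bond, C10-C4 drops to a single bond, and N2-C8 drops to a double bond. C9-N2 is drawn single on both sides.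

What lengths do the two bonds to H7 have? The calculation starts from H7-C7 at 1.10 Å at the reactant end of the path and arrives at H7-C8 at 1.10 Å at the product end of the path. The optimised saddle point has lengths of 1.43 Å for H7-C8 and 1.29 Å for H7-C7 at the transition state.

Lengths are one measure, and bond orders are another. The charges are IAO charges and the bond orders are of Wiberg's kind, in the IAO basis, at B3LYP-D3(BJ)/def2-SVP. How far has each bond to H7 come? H7-C7 has made 43% of its change in bond order at the transition state, and H7-C8 has made 42% of its change in bond order. At the transition state, H7-C7 and H7-C8 are about equally far along, with a synchronicity of 0.99 at the transition state.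

What is happening along the chain at that point? The saddle point has a C7-C10 bond order of 1.24 at the transition state, a C4-C9 bond order of 1.30 and a C10-C4 bond order of 1.52. For the link to nitrogen, the same structure has a C9-N2 bond order of 1.43.

What charge does the moving atom carry on its way? It has 0.14 e on H7 at the reactant end of the path, then 0.13 e on H7 at the transition state. The receiving carbon has -0.07 e on C8 at the reactant end of the path, then 0.00 e on C8 at the transition state.

Where does the saddle point lie between the two ends, and does anything interrupt the path? The saddle point is central, and the path has a single stage.

Now for the energies. Unless the sentence names something else, read every energy as electronic energy at ωB97M-V/def2-TZVP on geometries from B3LYP-D3(BJ)/def2-SVP in the gas phase and every barrier as measured from the reactant at its lowest located minimum. How high is the climb? The calculation gives a barrier that comes to 18.5 kcal/mol in electronic energy above the reactant at its lowest located minimum at ωB97M-V/def2-TZVP//B3LYP-D3(BJ)/def2-SVP in the gas phase.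

Where does the step end? Its end point comes out at a reaction energy that comes to -24.1 kcal/mol in electronic energy between the reactant and the product, each at its lowest located minimum at ωB97M-V/def2-TZVP//B3LYP-D3(BJ)/def2-SVP in the gas phase.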